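Which groups sit on the reacting atoms in `C[C:5](/[CH:3]=[N:6]/c1cccc(Cl)c1)=[N+:7]=[N-:9]>>C[c:5]1[cH:3][n:6](-c2cccc(Cl)c2)[n:9][n:7]1`? The step drawn here, read from left to right, is a ring closure of an alpha-diazoimine to a 1,2,3-triazole.

In the reactant, C5 carries a methyl group and the diazo unit. The inner nitrogen of that unit, N7, bears the formal positive charge, and its terminal nitrogen, N9, bears the formal negative charge. C5 is also joined to C3, a carbon with one hydrogen. C3 is double-bonded to the imine nitrogen N6, and N6 carries a phenyl ring with a chlorine meta to the point of attachment.

Which bond is new? N6-N9 forms, joining the imine nitrogen to the terminal nitrogen of the diazo unit. The product is a five-membered ring of three nitrogens and two carbons, and it is drawn with no formal charges.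

What becomes of the bonds of the chain between those two nitrogens? C3-C5, a single bond in the reactant, gains double-bond character. N6-C3 drops to a single bond, and so does C5-N7.

The zero of every barrier is the minimum at the reactant end of the path; the level is B3LYP-D3(BJ)/def2-SVP throughout, and the kind of energy is electronic; no structure was relaxed in a solvent model: each such model acts on the gas-phase geometries as they are. For this step a barrier of 6.8 kcal/mol in the gas phase stands beside one of 7.6 kcal/mol in a conductor-like polarizable continuum model of acetonitrile: the change of medium shifts the barrier by +0.8 kcal/mol. Across the 39 steps counted in this class, the median of the shifts is +0.8 kcal/mol, and +0.7 kcal/mol to +1.0 kcal/mol is the span of eight in ten; this step, itself counted, lies within that span. Where a further step of this class comes in, to get the barrier in the conductor-like model of acetonitrile, add 0.8 kcal/mol to the one in the gas phase; the margin that goes with the estimate is 0.2 kcal/mol (so far does the span reach from its median); no error of a continuum model is in that margin, only the spread of the shift. Put to this step, the rule gives 6.8 kcal/mol plus 0.8 kcal/mol, or 7.6 kcal/mol: to the tenth the barrier computed in the conductor-like model of acetonitrile; with nothing added the gap would be 0.8 kcal/mol.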